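What sits at the reacting atoms? Read it off the drawing, `C[C:1]#[N+:2][N-:9]/[C:6](C)=[N:7]/c1cccc(Cl)c1>>C[c:1]1[n:2][n:9][c:6](C)[n:7]1-c1cccc(Cl)c1`: C1 carries a methyl group, C6 carries another methyl group, and N7 carries a phenyl ring with a chlorine meta to the point of attachment. As drawn, from left to right, this step is a ring closure of an N-imidoyl nitrile imine to a 4H-1,2,4-triazole. You start from an open chain of five atoms: C1, N2, N9, C6 and N7. C1 is triply bonded to N2, N2 bears the positive formal charge, N9 bears the negative one, and C6 is doubly bonded to N7. Which bond must form? The two chain ends join: C1-N7 forms, and a five-membered ring closes. And the bonds inside the chain? C1-N2, triple in the reactant, is double in the product. N9-C6 rises to a double bond. C6-N7 drops to a single bond. The product is a neutral ring of three nitrogens and two carbons, in which N7 bears C1, C6 and the chlorophenyl ring. B3LYP-D3(BJ)/def2-SVP, gas phase, for energies, geometries and harmonic frequencies alike; in this class one molecule passes through the saddle point, and both barriers count from the reactant at its lowest located minimum. The energy that vibrations keep at absolute zero, the zero-point energy, differs between starting point and saddle point: that difference is added to the electronic barrier. This step's barrier is 5.3 kcal/mol in electronic energy and 4.8 kcal/mol with zero-point energy: a correction of -0.5 kcal/mol. Four in five of 33 counted steps of the class show a correction from -0.7 kcal/mol to -0.4 kcal/mol, median -0.5 kcal/mol; this step's correction lies inside that range. With 0.5 kcal/mol taken off, the electronic barrier met the barrier with zero-point energy within 0.2 kcal/mol in at least four of five counted steps; the same serves for a further step of the class. For this step the median correction gives 4.8 kcal/mol, the computed barrier 4.8 kcal/mol: a gap of 0.0 kcal/mol, inside the margin.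

How often such an estimate holds was counted on some computed cases of the class; for further cases it may hold less often.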